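What sits around the reacting atoms in `C1[N:3](CNC(c2cc(ccc2)C#N)=O)CCC(C1)c1[n+](cccc1)[O-].c1cc([CH2:1][Br:7])ccc1F>>N#Cc1cccc(C(=O)NC[N@+:3]2([CH2:1]c3ccc(F)cc3)CC[C@@H](c3cccc[n+]3[O-])CC2)c1.[Br-:7]`: N3 is a neutral ring nitrogen, and a methylene joins it to the amide nitrogen. C1 is a methylene carbon holding Br7 on one side and a para-fluorophenyl ring on the other. Further out, the substrate carries a pyridine ring with an oxygen on its nitrogen, and the aryl ring of the amide carries a cyano group. N3-C1 forms and C1-Br7 breaks, which leaves a positive charge on N3 in the product and bromide as the anion.

What happens here is a substitution of halide by a tertiary amine.

The forecaster reasoned that charge is created here from neutral partners and that this separation should cost energy. It thought the benzylic position and the good leaving group should lower that cost. The forecaster thought the amide hydrogen might help the departing bromide. The forecaster reasoned that the amide nitrogen next door should make N3 less nucleophilic. It expected the barrier to come from weighing these effects against each other. The forecaster expected the carbon-bromine bond to be clearly stretched at the saddle point; it pictured the benzylic geometry keeping both distances long.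

Now the computed pictures. For reference, the computation yields C1-Br7 measuring 1.95 Å at the path's start and N3-C1 measuring 1.52 Å at the product end. The saddle point shows 2.03 Å for N3-C1 and 2.57 Å for C1-Br7 at the saddle. The guess of 2.08 Å for N3-C1 proved 0.05 Å too long. On the bond to bromine, the guess of 2.55 Å for C1-Br7 proved 0.02 Å too short.

Next, how far each bond has changed. GFN2-xTB yielded both the charges and the Wiberg bond orders. The computed structure has a bond order of 0.33 for N3-C1 in the transition state beside a bond order of 0.47 for C1-Br7.

Which partner gives electrons? The substrate has given up charge at the transition state, and the fluorobenzyl bromide has taken up charge at the saddle point.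

That leaves the height of the step. The origin of both energies and geometries is the neural network potential OrbMol v2. Counting starts at the complex of the two partners, in gas-phase free energy (low modes after Grimme, 1 atm and 298 K), where nothing else is named. The step comes with a barrier of 28.4 kcal/mol. The blind guess of 20.0 kcal/mol for the barrier lay 8.4 kcal/mol too low. One initial conformer stands behind the barrier. The potential imitates ωB97M-V/def2-TZVPD.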